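On seeing `C/[CH:4]=[N:7]\O.C=[N:5][C:1](=C)C>>C=[N:5][CH:4](C)[N:7](O)[C:1](=C)C`, the forecaster thought of a four-center exchange, a metathesis-like swap of a single bond for a double bond. Read off the drawing, two new bonds form, N5-C4 and C1-N7, while C1-N5 breaks and C4-N7 drops to a single bond. Partner A is `C/[CH:4]=[N:7]\O`, which bears C4 and N7, and partner B is `C=[N:5][C:1](=C)C`, which bears C1 and N5. Partner A carries a methyl group on C4 and the hydroxyl group on N7. Partner B carries a methylene end on N5, and a methyl group and a second methylene end on C1. The reacting atoms form a ring of four atoms at the transition state.

The forecaster judged that small ring orbitally unfavourable and expected a hard climb on that account. It reasoned that the groups would help somewhat. The lone pair on N5 should attack C4, which the forecaster thought electrophilic because of the hydroxyl group on N7; that reason is probably mistaken, as the hydroxyl is a pi donor that makes an oxime carbon less electrophilic. The forecaster wrongly supposed that, as C1-N5 stretched, positive character on C1 would be eased in an allyl-like cation, though a cation at C1 would be vinylic, not allylic; it added that N7 might donate into C1. The forecaster concluded that these polar effects would bring the barrier down but would leave the cost of the ring in place.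

For the shape of the path, the forecaster reasoned that the step would trade one carbon-nitrogen single bond and one carbon-nitrogen pi bond for two carbon-nitrogen single bonds. It expected the energy balance to come out close to even, a touch downhill. The saddle point should therefore sit near the middle of the path. The forecaster expected the breaking C1-N5 and the forming N5-C4 to reach about the same in-between distance.

Now for the calculation, beginning with the climb. Energies are given in electronic energy at B3LYP-D3(BJ)/def2-SVP in the gas phase, unless something else is named, and a barrier is counted from the separated molecules. The calculation gives a barrier in electronic energy above the separated molecules at M06-2X/def2-TZVP//B3LYP-D3(BJ)/def2-SVP in the gas phase that comes to 61.5 kcal/mol. A second method yields a barrier in electronic energy above the separated molecules at ωB97M-V/def2-TZVP//B3LYP-D3(BJ)/def2-SVP in the gas phase that comes to 61.7 kcal/mol. The third figure is a barrier in electronic energy above the separated molecules at B3LYP-D3(BJ)/def2-SVP in the gas phase that comes to 56.6 kcal/mol; the blind forecast of 38.0 kcal/mol for the barrier in electronic energy above the separated molecules at B3LYP-D3(BJ)/def2-SVP in the gas phase was 18.6 kcal/mol too low.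

Next, what each molecule pays for its change of shape: the electronic distortion energy of partner B at B3LYP-D3(BJ)/def2-SVP in the gas phase, 46.0 kcal/mol, is larger than that of partner A, 43.0 kcal/mol. Against that stands an electronic interaction energy of -32.4 kcal/mol between the two distorted partners at the transition state at B3LYP-D3(BJ)/def2-SVP in the gas phase. For the frontier orbitals, the gap from the HOMO of partner B to the LUMO of partner A at B3LYP-D3(BJ)/def2-SVP, 6.5 eV, is larger than the gap from the HOMO of partner A to the LUMO of partner B at B3LYP-D3(BJ)/def2-SVP, 6.1 eV.

Then the bonds of the ring, one at a time. The optimised structure has N5-C4 at 1.48 Å at the transition state; the forecast of 1.95 Å for N5-C4 was 0.47 Å too long. The old bond is C1-N5 at 1.41 Å at the reactant end of the path. Next comes C1-N5 at 1.68 Å at the transition state, and the forecast of 1.95 Å for C1-N5 was 0.27 Å too long. That leaves C1-N7 at 1.95 Å.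

How far has each bond come? The charges are IAO charges and the bond orders are of Wiberg's kind, in the IAO basis. The bond order of N5-C4 at the transition state, 0.92, is larger than that of C1-N7, 0.48. N5-C4 has made 93% of its change in bond order at the transition state, while C1-N7 has made 45% of its change in bond order. C1-N5 has made 40% of its change in bond order. The three forming and breaking bonds have made 59% of their change in bond order on average. The path runs in one stage. On where the step stands along that path, the blind forecast that the transition state would be central holds: the saddle point is central.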